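I start with what hangs on the reacting atoms in this drawing: `COC(=O)[C:9]1=[C:8](c2ccc(Cl)cc2)[C@H:2]2O[C@@H:7]1[CH:1]=[CH:3]2>>COC(=O)[C:9]#[C:8]c1ccc(Cl)cc1.o1[cH:2][cH:3][cH:1][cH:7]1`. C9 carries a methyl ester group, attached through the carbonyl carbon of the ester. C8, its partner in the double bond, carries a para-chlorophenyl group. Neither C8 nor C9 has a hydrogen. C2 and C7 are the two bridgehead carbons: each has one hydrogen, and each is tied to the oxygen bridge. C1 and C3 form the other alkene, with one hydrogen on each carbon and no other group. The molecule's only two substituents therefore sit on one alkene, C9-C8, and the alkene C3-C1 has none. C7 is bonded to C9, the carbon with the ester group, and C2 is bonded to C8, the carbon with the aryl group. The two bridgeheads thus have different neighbours. Counting the rings of the reactant, the carbons C2, C8, C9, C7, C1 and C3 make a six-membered ring, and the oxygen bridge across C2 and C7 divides it into two five-membered rings, each holding the oxygen.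

As drawn, from left to right, this step is a retro-Diels-Alder loss of an alkyne from a 7-oxanorbornadiene to a furan.

Two bonds break, C2-C8 and C7-C9. These are the two single bonds that tie the alkene bearing the ester and aryl groups to the bridgeheads. No new bond forms between atoms that were apart, and the rest of the change is in the bond orders between atoms already joined. With C2-C8 and C7-C9 broken, C9-C8 rises to a triple bond in the alkyne `COC(=O)[C:9]#[C:8]c1ccc(Cl)cc1`, which keeps the ester group on C9 and the para-chlorophenyl group on C8. In the other fragment, C2-C3 rises to a double bond, C1-C7 rises to a double bond, and C3-C1 drops to a single bond. The oxygen stays bonded to C2 and C7 throughout. The ring that remains has five atoms, the four carbons and the oxygen, and it is the furan `[cH:1]1[cH:3][cH:2]o[cH:7]1`, with one hydrogen on each carbon and no substituent. How far have C2-C8 and C7-C9 got at the saddle point, and where does that place this step among its like?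

At B3LYP-D3(BJ)/def2-SVP in the gas phase: electronic energies, counted from the minimum at the reactant end of the path; a bond's progress is the share made of its change in Wiberg bond order between the path's two ends. The step has a barrier of 35.6 kcal/mol and a reaction energy of +11.8 kcal/mol. The saddle point in numbers: C2-C8 2.32 Å (bond order 0.31) and C7-C9 2.10 Å (bond order 0.39). The 90 steps of its class, computed alike, have a median of 60% for how far the two breaking bonds have come at the saddle point, and eight of ten lie between 59% and 62%; here it is 63% on the mean: this step lies at the upper edge of that span, within a point of its end. Cut in two at their median reaction energy, +11.2 kcal/mol, these steps stand so: the less uphill half has its saddle points at a median of 60%, the other half at 61%: within a point of each other: in this class the two halves do not part; this step is of the more uphill half. Three classes computed alike, in the order of their median reaction energies, each with that median and with the median of how far the bonds have come at its saddle points: 67 steps of the kind a diimide reduction of an alkyne: -89.5 kcal/mol, 15%; 36 steps of the kind a transfer of two hydrogens from an amine borane to an imine: -19.1 kcal/mol, 38%; this step's own class, 90 steps: +11.2 kcal/mol, 60%. Within 2 points of the median of this step's class: there lie eight of ten or more of its steps, and so much a next step of the class has to allow for.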